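Let us begin with what the forecaster could see and what it could not. It had the structures in front of it and the list of bonds that change, and it had no energy, no length and no bond order from the calculation. So we put the same thing on the board: `CC(C)(C)O[C@@:5](Oc1ccccc1)([N@@H+:4](CCC(=O)Nc1ccccc1)Cc1cc(Cl)c2cccnc2c1O)[O-:11].c1cc[nH:10][c:8](=[O:1])c1>>c1(NC(CC[N:4]([C@@:5](Oc2ccccc2)([OH:11])OC(C)(C)C)Cc2c(c3c(c(c2)Cl)cccn3)O)=O)ccccc1.c1cc[c:8]([OH:1])[n:10]c1`

The drawing shows a proton relay through 2-pyridone that turns a zwitterionic tetrahedral adduct into the neutral form.

We read the left side slowly. The substrate has a central carbon, C5, that carries four groups: a tert-butoxy group, a phenoxy group, the oxygen O11 with a formal negative charge, and the nitrogen N4 with a formal positive charge. N4 bears the proton H4 and two carbon substituents. One is a chain ending in an amide, and the other is a methylene on a ring system that bears chlorine. Beside the substrate stands the pyridone, a six-membered ring. In the pyridone, H10 sits on the ring nitrogen N10 and O1 sits on C8. On the right side, the former H10 sits on O11, the former H4 sits on O1, and N4 is a neutral amine. Two bonds form, O11-H10 and H4-O1, and two bonds break, N4-H4 and N10-H10.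

Now the forecaster's reasoning, with only those drawings to go on. The forecaster reasoned that a pair of charges in the gas phase should be very high in energy. It expected their collapse to be strongly downhill, even after the cost of giving up the preferred pyridone tautomer. It reasoned that a step this exothermic should have a low barrier. The forecaster judged that the weak contacts between the partners should be formed before the protons move, and it thought little movement of the heavy atoms should be needed. It expected the cost to lie in partly disturbing the contact at the alkoxide oxygen.

The forecaster then turned to the two bonds that break. It reasoned that the bare O11 should be the strongest pull on the protons, so it should draw H10 toward itself. N10-H10 should then be clearly stretched at the transition state. It argued that N4-H4 should stretch only moderately, because O1 should turn strongly basic only once N10 has lost its proton.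

Now we turn to the calculation. The origin of energies and coordinates is a neural network potential, OrbMol v2. Counting starts at the reactant-side minimum, in gas-phase electronic energy; at the reactant end the molecules lie together as a single complex.

How high is the climb? The computation shows a barrier that comes to 5.6 kcal/mol. The blind forecast of 3.0 kcal/mol for the barrier lay 2.6 kcal/mol too low. The barrier is counted from one conformer and arrangement of the partners, and a lower one is not ruled out.

For the step as a whole we have a -0.6 kcal/mol reaction energy between the minima at either end, with the products still together as one complex. At this level and between these minima, the step is less downhill than the forecaster expected.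

Next comes the geometry, and we take the two bonds that form. The product has an O11-H10 distance of 0.99 Å at the product end and H4-O1 at 1.00 Å at the product end of the path. At the saddle point, O11-H10 in the transition state, 1.15 Å, is shorter than H4-O1, 1.52 Å.

We want bond orders beside these lengths. The Wiberg bond orders stem from GFN2-xTB. For the bonds that form, the transition state has a bond order of 0.51 for O11-H10 at the transition state and a bond order of 0.17 for H4-O1. For the bonds that break, it has a bond order of 0.71 for N4-H4 and a bond order of 0.35 for N10-H10. Around the heavy atoms, the same structure has a bond order of 1.13 for C5-O11, a bond order of 0.79 for N4-C5 and a bond order of 1.37 for O1-C8.

That leaves the two lengths the forecaster named. We take N4 and its proton. The reactants have N4-H4 of length 1.04 Å at the path's start, and the saddle point has N4-H4 measuring 1.09 Å at the saddle point. The guess of 1.12 Å for N4-H4 lay 0.03 Å too long.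

The ring nitrogen of the pyridone comes next. The computed structures have N10-H10 at 1.04 Å at the start of the path and N10-H10 at 1.36 Å in the transition structure. The guess of 1.22 Å for N10-H10 turned out 0.14 Å too short. The potential imitates ωB97M-V in def2-TZVPD. To match DFT on like steps, the energy of the saddle point was lowered by three tenths of a kcal/mol. Zero-point energy is not part of the electronic energies, while a hydrogen moves in this step.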